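`O=C(c1cnc[c:3]([N:2]=[N+:4]=[N-:7])[n:1]1)C(F)(F)F`

The question: how high is the barrier of the step below, and how far does that number differ from one level of theory to another?

The reactant is built on a six-membered ring with two ring nitrogens, and N1 is one of them. C3 stands next to N1 and bears the azide chain N2, N4, N7, drawn with a positive formal charge on N4 and a negative one on N7. On the other side of N1 stands the ring carbon that bears the trifluoroacetyl group.

The step as drawn is `O=C(c1cnc[c:3]([N:2]=[N+:4]=[N-:7])[n:1]1)C(F)(F)F>>O=C(c1cnc[c:3]2[n:2][n:4][n:7][n:1]12)C(F)(F)F`.

As drawn, from left to right, this step is an azide-tetrazole ring closure.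

The drawing shows what must happen: the chain end N7 meets the ring atom N1, and N1-N7 forms. The atoms C3, N2, N4, N7 and N1 then make a new five-membered ring, which shares C3 and N1 with the six-membered ring, and the product is drawn with no formal charges.

How high is the saddle point on the way there? The saddle point and the minima on both sides were optimised at B3LYP-D3(BJ)/def2-SVP, and every other level here is a single point on those geometries. For all energies, unless the sentence names something else, read every energy as electronic energy at B3LYP-D3(BJ)/def2-SVP in the gas phase and every barrier as measured from the reactant at its lowest located minimum.

The calculation gives the step a barrier of 24.4 kcal/mol above the reactant at its lowest located minimum, in electronic energy at B3LYP-D3(BJ)/def2-SVP in the gas phase. Next comes a reaction energy that comes to 9.3 kcal/mol between the reactant and the product, each at its lowest located minimum, in electronic energy at B3LYP-D3(BJ)/def2-SVP in the gas phase.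

What does the single point at B3LYP/6-31G(d) yield? For the saddle point, it yields a barrier of 21.3 kcal/mol above the reactant at its lowest located minimum, in electronic energy at B3LYP/6-31G(d)//B3LYP-D3(BJ)/def2-SVP in the gas phase. For the two ends of the step, the computed value is a reaction energy that comes to 6.3 kcal/mol between the reactant and the product, each at its lowest located minimum, in electronic energy at B3LYP/6-31G(d)//B3LYP-D3(BJ)/def2-SVP in the gas phase. With B3LYP-D3(BJ)/def2-SVP as the reference, B3LYP/6-31G(d)//B3LYP-D3(BJ)/def2-SVP gives a barrier, counted from the reactant at its lowest located minimum, that is 3.1 kcal/mol lower, in electronic energy in the gas phase.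

And the single point at ωB97X-D/def2-TZVP? The saddle point now stands at a barrier of 25.4 kcal/mol above the reactant at its lowest located minimum, in electronic energy at ωB97X-D/def2-TZVP//B3LYP-D3(BJ)/def2-SVP in the gas phase. The two ends of the step come out with a reaction energy that comes to 5.6 kcal/mol between the reactant and the product, each at its lowest located minimum, in electronic energy at ωB97X-D/def2-TZVP//B3LYP-D3(BJ)/def2-SVP in the gas phase. With B3LYP-D3(BJ)/def2-SVP as the reference, ωB97X-D/def2-TZVP//B3LYP-D3(BJ)/def2-SVP moves the barrier, counted from the reactant at its lowest located minimum, by no more than 1.0 kcal/mol, in electronic energy in the gas phase: the two values count as about the same.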